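How high is the barrier when one aromatic ring swings past its neighbour, and how do the barriers of three such molecules rank? A neural network potential named OrbMol v2 gave both energies and geometries. We turn to the board and draw the molecules one after another.

Compound P comes first: `c1n[c:2](F)[c:1]([cH:8]c1)-[c:4]1[c:7](-[c:5]2ccc(cc2)F)nn2c(NC3CCCC3)ccc[c:6]12`. We see a fused bicycle, a five-membered ring and a six-membered ring sharing the bond between a ring nitrogen and C6, and C4 sits in the five-membered ring. C1 belongs to a pyridine ring, the aryl ring on C7 carries a fluorine at its para position, and a cyclopentylamino group hangs on the six-membered ring of the bicycle. Next to the axis of compound P, C6 belongs to a fused ring, C7 bears an aryl ring, C8 bears a hydrogen and C2 bears a fluorine. In the flat form of compound P C7 lines up with C8, and C6 with C2. The twist about C4-C1 of compound P is about 50° in the starting form, 0° at the top of the barrier and about 50° in the final form. Where C7 of compound P passes C8, C5···H8 closes to 2.22 Å at the top of the barrier. A turn about C5-C7 of compound P comes with the motion.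

Compound Q stands next: `Clc1cn2c(c([n:9][c:14]2[c:10](-[c:13]2[c:11](ccc[cH:12]2)F)[cH:16]1)CS(c1ccccc1)(=O)=O)[N+](=O)[O-]`. Here an imidazole ring is fused to a pyridine ring through a shared nitrogen, C10 sits in the six-membered ring of that bicycle, and C13 belongs to a benzene ring. The five-membered ring carries a nitro group and a phenylsulfonylmethyl group, and the six-membered ring carries a chlorine. Next to the axis of compound Q, C11 bears a fluorine, C12 bears a hydrogen, C14 belongs to a fused ring and C16 bears a hydrogen. At the top of the barrier C14 of compound Q faces C12 and C16 faces C11. The angle between the two ring planes of compound Q is about 40° in the starting form, 2° at the top of the barrier and about 45° in the final form. Where C14 of compound Q passes C12, N9···H12 closes to 2.07 Å at the top of the barrier.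

Compound R ends the row: `[c:22]1(-[c:18]2[c:24](-[n:20]3[c:17]4c(c[cH:25]3)c(cc[cH:19]4)Cn3c(cnc3CCCC)C(O)=O)[cH:23]ccc2)n[nH]nn1`. N20 is the ring nitrogen of an indole, and C24 belongs to a benzene ring. The ring on C18 is a tetrazole, joined through C22, and the six-membered ring of the indole carries a methylene group leading to an imidazole with a butyl chain and a carboxylic acid. Around N20-C24 of compound R, C25 bears a hydrogen, C17 belongs to a fused ring, C23 bears a hydrogen and C18 bears an aryl ring. At the top of the barrier C17 of compound R faces C23 and C25 faces C18. In the starting form the angle between the two ring planes of compound R is about 65°, at the top of the barrier 1°, in the final form about 65°. Where C17 of compound R passes C23, H19···H23 closes to 1.65 Å at the top of the barrier. C18-C22 of compound R turns as well on the way.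

Each shows a rotation about the bond linking two aromatic rings, through the plane. Now we go to the energies and take the barriers in the order of the drawings.

The scale is gas-phase electronic energy, from the starting form. We write up a barrier of 9.2 kcal/mol for compound P and a barrier of 3.9 kcal/mol for compound Q. We add a barrier of 16.3 kcal/mol for compound R. One starting conformer of each molecule was followed. The end minus the start of compound P comes to 0.1 kcal/mol, and the two count as level. The potential imitates ωB97M-V in def2-TZVPD. The end of compound Q lies at 0.6 kcal/mol against the start, which counts as level. One way over the top was found for each molecule, and others may exist. The step of compound R ends 1.3 kcal/mol above its start. The molecules differ in more than the groups beside the axis. We set the three barriers side by side on the board and read off one ordering. From the lowest barrier to the highest the order is compound Q, compound P, compound R.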